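The reactant side shows an open chain: an alkene with a methyl group on one carbon and an amino group on the other, joined to a methyl-bearing stereocentre that holds an aldehyde group. The labelled reaction is `C/[C:1](=[CH:8]\N)[C@@H:4](C)[CH:6]=O>>C[C@:1]1([CH:6]=O)[C@H:8](N)[C@H:4]1C`. On the product side stands a cyclopropane. C4-C8 forms, C1-C6 forms and C4-C6 breaks.

Reactant end of the path, transition state, product end: in that order, the labelled atoms' IAO charges, at B3LYP-D3(BJ)/def2-SVP, in e: C4 -0.14, -0.22, -0.09; C6 0.26, 0.19, 0.25; C1 -0.08, -0.03, -0.05; C8 -0.04, 0.09, -0.01.

C8 is the alkene carbon that bears the amino group, and in the product it is a ring carbon bonded to C4. In the calculation, the largest shift toward positive charge among the labelled atoms on the way to the transition state is C8's: 0.13 e.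

Again reactant end, transition state, product end of the path: the Wiberg orders (IAO basis, at B3LYP-D3(BJ)/def2-SVP) of the bonds that change: C4-C8 0.01, 0.29, 0.99; C1-C6 0.03, 0.90, 1.04; C4-C6 0.98, 0.54, 0.02; C1-C8 1.74, 1.15, 0.87.

C6 is the carbonyl carbon of the aldehyde group, drawn on C4 in the reactant and on C1, the methyl-bearing alkene carbon, in the product. With the reacting atoms C1, C4, C6 and C8 arranged as a ring of four atoms, at the transition state C1-C6, which forms, has gone through 87% of its change in bond order, the most among the bonds that form or break, and C4-C8, which forms, through 29%, the least.

The synchronicity at the transition state is 0.69: it is counted only over the bonds that form or break (C4-C8, C1-C6 and C4-C6), not over those that only change their order, and 1 would mean that all of them have gone through the same share of their change in bond order.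

Added up over the changing bonds that end at one atom, the Wiberg orders at the reactant end of the path, at the transition state and at the product end come to: C8 (C4-C8 and C1-C8): 1.75, 1.44, 1.86, lowest at the transition state.

For this migration of the aldehyde group with closure of the cyclopropane ring, the computed path shows a barrier in electronic energy above the minimum at the reactant end of the path at ωB97M-V/def2-TZVP//B3LYP-D3(BJ)/def2-SVP in the gas phase that comes to 63.7 kcal/mol.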